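How high is the barrier when the cyclohexyl radical meets the methylene end of this substrate, and how long is the forming bond at the saddle point? The reaction as drawn is `CC(=O)CCC1=C[C@H]2OC(=O)[C:1](=[CH2:5])[C@@H]2CC[C@@H]1C.C1CC[CH:7]CC1>>CC(=O)CCC1=C[C@H]2OC(=O)[C:1]([CH2:5][CH:7]3CCCCC3)[C@@H]2CC[C@@H]1C`. As drawn, the step is an addition of a carbon radical at the methylene carbon of an alkene that bears a carbonyl group. The substrate holds a five-membered ring with an ester group, fused to a seven-membered ring. C1 belongs to the ring with the ester group and is bonded to its carbonyl carbon. C5 bears two hydrogens and is bonded to C1 alone. C7 is the carbon of the cyclohexyl radical that bears the unpaired electron and one hydrogen. Which bonds have to change? One bond forms, C5-C7. C5-C1 falls to a single bond. In the product C1 carries the unpaired electron and has three bonds to carbon. How long is the forming bond at the saddle point, and how does the alkene bond there compare with that of the reactant? The transition state has C5-C7 measuring 2.34 Å in the transition state and C5-C1 at 1.35 Å in the transition state. The substrate, for comparison, has C5-C1 of length 1.32 Å in the path's first minimum. The two single bonds of the product appear as C5-C7 at 1.55 Å in the path's last minimum and C5-C1 at 1.48 Å at the product end. What remains open is the energy of the step. For the energies, barriers count from the partners' complex, as gas-phase free energy (298 K and 1 atm, low modes after Grimme). Both geometries and energies stem from OrbMol v2 (a neural network potential). How high does the barrier lie, and where does the step come out? The computation finds an 8.3 kcal/mol barrier for the addition of C7 to C5. The step closes with a reaction energy that comes to -21.0 kcal/mol between the path's two minima. One conformer and arrangement of the partners was followed, and a lower one is not ruled out. The potential aims to copy ωB97M-V in def2-TZVPD.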